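Let us start with what is drawn. The dipole `C/[N+:1]([O-:7])=[CH:5]/c1ccc(Cl)cc1` carries a methyl group on N1, a formally negative O7 on a formally positive N1, and a chlorophenyl ring on C5. Its partner is `C1[CH:3]=[CH:6]1`, a three-membered ring whose double bond joins C3 and C6, with one methylene group bridging them. In the product `C[N:1]1[O:7][C@H:6]2C[C@H:3]2[C@@H:5]1c1ccc(Cl)cc1` the bond C5-C3 forms and the bond O7-C6 forms. C5-N1 drops to a single bond, and C3-C6 drops to a single bond. The reacting atoms meet in a ring of five atoms, and the approach we look at is endo.

What would one say from the structures alone? The forecaster reasoned that the aryl group on C5 stabilises the dipole and should push the barrier up somewhat. It reasoned that the small ring decides the matter, since its bent double bond should need little distortion to reach the saddle point. The barrier was therefore expected to lie below that of an ordinary alkene. The forecaster argued that trading a pi bond and a dipole for two sigma bonds should release much energy, and that opening the ring's double bond should add to this.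

Now we need a convention: unless something else is named, an energy here is an electronic energy at ωB97M-V/def2-TZVP on geometries from B3LYP-D3(BJ)/def2-SVP in the gas phase, and a barrier is counted from the separated molecules. For the saddle point we write down a barrier in electronic energy above the separated molecules at ωB97M-V/def2-TZVP//B3LYP-D3(BJ)/def2-SVP in the gas phase that comes to 9.5 kcal/mol. The blind forecast of 9.0 kcal/mol for the barrier in electronic energy above the separated molecules at ωB97M-V/def2-TZVP//B3LYP-D3(BJ)/def2-SVP in the gas phase was 0.5 kcal/mol too low, which counts as a hit. On the energy of the whole step, the blind forecast of -50.0 kcal/mol for the reaction energy in electronic energy between the separate, relaxed molecules of the two sides at ωB97M-V/def2-TZVP//B3LYP-D3(BJ)/def2-SVP in the gas phase was 4.4 kcal/mol too high.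

We walk through the kinds of energy next. With vibrations in their ground states, going from electronic energy to electronic energy with zero-point energy at B3LYP-D3(BJ)/def2-SVP in the gas phase raises the barrier, counted from the separated molecules, by 1.2 kcal/mol. One rung on, going from electronic energy to enthalpy at B3LYP-D3(BJ)/def2-SVP in the gas phase moves the barrier, counted from the separated molecules, by 0.5 kcal/mol, which counts as about the same. The free energy of activation is the free energy of the saddle point minus that of the starting molecules, thermal and entropic terms included. Here going from electronic energy to free energy (harmonic, 1 atm) at B3LYP-D3(BJ)/def2-SVP in the gas phase raises the barrier, counted from the separated molecules, by 13.5 kcal/mol. With the low modes treated separately, the board gets a barrier in free energy (low modes after Grimme, 1 atm) above the separated molecules at ωB97M-V/def2-TZVP//B3LYP-D3(BJ)/def2-SVP in the gas phase that comes to 23.2 kcal/mol. Changing the standard state leaves us with a barrier in free energy (low modes after Grimme, 1 M) above the separated molecules at ωB97M-V/def2-TZVP//B3LYP-D3(BJ)/def2-SVP in the gas phase that comes to 21.4 kcal/mol.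

Finally we keep the geometries and change the level: on the geometries optimised at B3LYP-D3(BJ)/def2-SVP, the saddle point's and those of the minima on both sides, the barrier in electronic energy above the separated molecules in the gas phase comes to 5.3 kcal/mol at B3LYP-D3(BJ)/def2-SVP, 4.0 kcal/mol at PBE0-D3(BJ)/def2-SVP, 8.1 kcal/mol at PBE0-D3(BJ)/def2-TZVP, 7.3 kcal/mol at ωB97X-D/def2-SVP and 9.5 kcal/mol at ωB97M-V/def2-TZVP.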